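The bonds to be made and broken can be read from the reaction as drawn, `[CH:9]#[N+:7][CH2-:6].Brc1ccc([C:5]#[CH:1])cc1>>Brc1ccc([C:5]2=[CH:1][CH:9]=[N:7][CH2:6]2)cc1`. As drawn, from left to right, this step is a 1,3-dipolar cycloaddition of a nitrile ylide to an alkyne.

The nitrile ylide, `[CH:9]#[N+:7][CH2-:6]`, is a chain of three heavy atoms: C9, which bears one hydrogen, is joined by a triple bond to N7, and N7 is joined by a single bond to C6, a methylene end. N7 carries a formal positive charge and C6 a formal negative charge, so the molecule as a whole is neutral. The alkyne, `Brc1ccc([C:5]#[CH:1])cc1`, has its triple bond between C1 and C5. C1 is the terminal carbon and bears one hydrogen; C5 bears a benzene ring, and that ring has a bromine atom para to the point of attachment. The benzene ring and its bromine stand outside the bonds that change as drawn.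

Two bonds form and none breaks. C9-C1 forms between the ylide carbon that bears one hydrogen and the terminal alkyne carbon; C6-C5 forms between the methylene end and the alkyne carbon that bears the benzene ring. The product has a new five-membered ring made up of C5, C1, C9, N7 and C6, with four carbons and one nitrogen. In that ring C1-C5 is a double bond, where the alkyne had a triple bond, and N7 has a double bond to C9, where the ylide had a triple bond. C1 and C9 each bear one hydrogen, C6 bears two, C5 bears the benzene ring, and neither N7 nor C6 has a formal charge.

Geometries from B3LYP-D3(BJ)/def2-SVP; on them electronic energies in the gas phase, barriers from the separated molecules. This step's barrier reads 8.7 kcal/mol at M06-2X/def2-TZVP and 8.5 kcal/mol at ωB97M-V/def2-TZVP, a move by -0.2 kcal/mol. Its class, 50 steps computed alike, has a median of -0.3 kcal/mol for that change, with eight of ten from -0.8 kcal/mol to +0.2 kcal/mol: this step lies inside that span. A small median move, -0.3 kcal/mol: what counts on a next step of this class computed alike is the allowance, 0.5 kcal/mol around the barrier at M06-2X/def2-TZVP with the median added: it held in eight of ten or more of these steps. For this step the sum is 8.4 kcal/mol and the barrier at ωB97M-V/def2-TZVP 8.5 kcal/mol: 0.1 kcal/mol apart, within the allowance; without the median added the miss is 0.2 kcal/mol; this step is one of the 50 steps counted.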